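`c1cc(c(C(F)(F)F)cc1-c1ccnc(N2C[C@H](O)C[CH:9]2)c1)Sc1ccc2OCCOc2c1.C([CH:8]=[CH2:2])(OC)=O`

The bonds to watch are C9-C2 and C2-C8, in this step as drawn: `c1cc(c(C(F)(F)F)cc1-c1ccnc(N2C[C@H](O)C[CH:9]2)c1)Sc1ccc2OCCOc2c1.C([CH:8]=[CH2:2])(OC)=O>>FC(F)(F)c1cc(ccc1Sc1cc2OCCOc2cc1)-c1ccnc(N2C[C@H](O)C[C@H:9]2[CH2:2][CH:8]C(=O)OC)c1`. C9-C2 forms, joining C9 of the substrate to C2 of the methyl acrylate. C2-C8 becomes single. Nothing drawn breaks. The change drawn is an addition of a carbon radical to an alkene that bears an acceptor group.

What sits on the reacting atoms? The substrate holds a five-membered ring with one nitrogen atom and a hydroxyl group on a ring carbon. C9 belongs to that ring, is bonded to the nitrogen and carries one hydrogen. The nitrogen also bears a pyridine ring. In the methyl acrylate, C2 is the methylene end of the alkene, and C8 bears the ester group. In the product, the unpaired electron is drawn on C8, next to that ester group.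

Two questions on geometry are open. How far apart are C9 and C2 in the transition structure? And how long is C2-C8 there, set beside the two sides of the step? The optimised transition state has C9-C2 measuring 2.29 Å at the saddle, with a C2-C8 length of 1.36 Å in the transition structure. For comparison, the alkene of the reactant has C2-C8 of length 1.33 Å at the path's reactant end. The product has a C2-C8 separation of 1.48 Å at the path's end, beside C9-C2 at 1.55 Å at the product end.

What remains to be known is the energy. For the numbers that answer this, the scale is gas-phase free energy (Grimme's treatment of low modes, 298 K, 1 atm), from the complex of the two partners. Both geometries and energies stem from a neural network potential named OrbMol v2. How high is the climb to the transition state? The computation gives a barrier of 6.2 kcal/mol. And what separates the two sides of the step? The computed figure is a -14.3 kcal/mol reaction energy between the path's two minima. The start is one located arrangement of the partners, in one conformer, which need not be the lowest. The potential approximates ωB97M-V in def2-TZVPD.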